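`O=C[C:3]([CH:5]=[CH2:1])=[CH2:7].c1cncc(C[CH:4]=[O:8])c1`

What happens to this ring closure when the methyl group on C3 of the diene is swapped for a formyl group?

Let us start with the drawing. Here is the formyl member: `O=C[C:3]([CH:5]=[CH2:1])=[CH2:7].c1cncc(C[CH:4]=[O:8])c1>>O=C[C:3]1=[CH:5][CH2:1][C@H:4](Cc2cccnc2)[O:8][CH2:7]1`. The diene `[CH2:1]=[CH:5][C:3](=[CH2:7])C=O` carries the formyl group on C3 and meets the aldehyde `[O:8]=[CH:4]Cc1cccnc1`. In the methyl member the diene is `[CH2:1]=[CH:5][C:3](=[CH2:7])C`, and the aldehyde partner stays as it is. Two bonds form, C1-C4 and C7-O8, and they close the six-membered ring of `O=C[C:3]1=[CH:5][CH2:1][C@H:4](Cc2cccnc2)[O:8][CH2:7]1`. In the drawing C5-C3 rises to a double bond, and C1-C5, C3-C7 and C4-O8 each drop to a single bond. The varied group sits on C3. That atom forms neither new bond, but it stands next to C7 and two bonds from C1.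

Before any numbers, here is what a forecaster reasoned from the structures alone. The forecaster reasoned that the diene would push electron density into the carbonyl carbon C4 through the forming C1-C4 bond. It expected a methyl group on C3 to leave the diene more willing to commit. A formyl group on C3 would pull density out of the diene and make that push harder. Any help at C7 should count for less than the cost at the C1-C4 end. The forecaster concluded that the methyl member would have the lower barrier, and it guessed a size for the gap.

The setting, unless another is named: electronic energy, ωB97M-V/def2-TZVP//B3LYP-D3(BJ)/def2-SVP, the gas phase, with a barrier measured from the separated molecules. The blind forecast that the methyl member would have the lower barrier does not hold: the barrier in electronic energy above the separated molecules at ωB97M-V/def2-TZVP//B3LYP-D3(BJ)/def2-SVP in the gas phase for the formyl member, 19.4 kcal/mol, is lower than that for the methyl member, 24.0 kcal/mol. As for the size of the gap, the blind forecast of 3.0 kcal/mol for the gap by which the methyl member would lie below the other, both barriers taken in electronic energy above the separated molecules at ωB97M-V/def2-TZVP//B3LYP-D3(BJ)/def2-SVP in the gas phase, came out 7.6 kcal/mol too large. In the calculation, the barrier in electronic energy above the separated molecules at ωB97M-V/def2-TZVP//B3LYP-D3(BJ)/def2-SVP in the gas phase of the formyl member lies 4.6 kcal/mol below that of the methyl member. The barrier in electronic energy above the separated molecules at B3LYP-D3(BJ)/def2-SVP in the gas phase for the methyl member, 17.2 kcal/mol, is higher than that for the formyl member, 12.4 kcal/mol.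

Now to each transition state, where the reacting atoms form a ring of six atoms in the endo arrangement in both members. A note on terms comes in here: the bond orders are of Wiberg's kind, in the IAO basis and the charges are IAO charges, at B3LYP-D3(BJ)/def2-SVP. The transition state is central in both members.

The group stands on C3, next to C7. The next bond to ask about is C7-O8. C7-O8 at the transition state of the formyl member, 1.97 Å, is shorter than that bond at the transition state of the methyl member, 2.09 Å. Then comes the bond at the other diene terminus: C1-C4 at the transition state of the methyl member, 2.00 Å, is shorter than that bond at the transition state of the formyl member, 2.08 Å. Taking the methyl member by itself, at the transition state of the methyl member, C1-C4 is further along than C7-O8.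

Look next at C7, the atom beside the varied group: the charge on C7 at the transition state of the formyl member, -0.11 e, is more positive than that at the transition state of the methyl member, -0.14 e. The oxygen end shows a charge of -0.44 e on O8 at the transition state of the formyl member, and beside it stands a charge of -0.46 e on O8 at the transition state of the methyl member. The two members are about the same in the charge on C1 and the charge on C4, all at the transition state.

Where does the step end? The reaction energy in electronic energy between the separate, relaxed molecules of the two sides at ωB97M-V/def2-TZVP//B3LYP-D3(BJ)/def2-SVP in the gas phase for the formyl member, -32.8 kcal/mol, is lower than that for the methyl member, -29.7 kcal/mol.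

Which way does the C1-C4 distance at the transition state go with the barrier in this pair?

In this pair the lower barrier in electronic energy above the separated molecules at ωB97M-V/def2-TZVP//B3LYP-D3(BJ)/def2-SVP in the gas phase goes with the longer C1-C4 distance at the transition state.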